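The bonds to be made and broken lie among three labelled atoms of `C1COC([C:2](=[O:5])[SiH3:9])O1>>C1COC([C:2][O:5][SiH3:9])O1`: Si9-O5 forms and Si9-C2 breaks. The step drawn here, read from left to right, is a 1,2-shift of silicon from carbon to oxygen in an acylsilane.

What is the reactant, `[O:5]=[C:2]([SiH3:9])C1OCCO1`? It is one neutral molecule, and the step runs within it. C2 is a carbonyl carbon: it carries O5 by a double bond, the silyl group through Si9, and one carbon of a ring. O5 is bonded to C2 alone. Beside C2, Si9 carries three hydrogens.

What is the ring? It is five-membered, with two oxygens and three carbons. The carbon bonded to C2 stands between the two ring oxygens and bears one hydrogen. The other two ring carbons are methylene groups, bonded to one another, and each is bonded to one ring oxygen. The ring is drawn the same on both sides of the arrow, and none of its bonds is made or broken.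

What becomes of the link between C2 and O5? The two atoms remain bonded on both sides of the arrow, and C2-O5 drops to a single bond. The step takes no atom away and brings none in, so reactant and product are isomers.

What is new in the product, `[SiH3:9][O:5][C:2]C1OCCO1`? The new bond is Si9-O5. O5 now bears C2 and Si9. C2 bears O5 and the ring carbon and nothing further, a carbene carbon as drawn. Si9 bears O5 and its three hydrogens.

Geometries from B3LYP-D3(BJ)/def2-SVP; on them electronic energies in the gas phase, barriers from the reactant at its lowest located minimum. This step's barrier is 40.3 kcal/mol at B3LYP-D3(BJ)/def2-SVP and 33.1 kcal/mol at ωB97M-V/def2-TZVP: it moves by -7.2 kcal/mol. Eight of ten of the 77 steps of its class computed alike show a move between -7.7 kcal/mol and -6.7 kcal/mol, with a median of -7.0 kcal/mol: this step lies inside that span. The barrier at B3LYP-D3(BJ)/def2-SVP with the class's median added came within 0.7 kcal/mol of the barrier at ωB97M-V/def2-TZVP in eight of ten or more of these steps: allow for as much on a next step of the class. On this step itself 40.3 kcal/mol with the median added gives 33.3 kcal/mol, 0.2 kcal/mol from the 33.1 kcal/mol at ωB97M-V/def2-TZVP: within that allowance; with nothing added the two barriers lie 7.2 kcal/mol apart; this step is itself among the 77 steps counted.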